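Let us put the step on the board and read it slowly, from the left: `Fc1ccc([N:7]=[N+:4]=[N-:5])cc1.S=[C:1]=[N:9]c1ccccc1>>Fc1ccc(-[n:7]2[n:4][n:5][c:1](=S)[n:9]2-c2ccccc2)cc1`. On the left stands a benzene ring with fluorine on one carbon and, para to it, the azide chain attached through N7. Along that chain we go from N7 to N4, the central nitrogen with a formal plus charge, and on to N5, the terminal nitrogen with a formal minus charge. On the right stands the isothiocyanate group: C1 sits between sulfur and N9, with a double bond to each, and N9 carries an unsubstituted phenyl ring.

Now we read the other side of the arrow. The product has a five-membered ring with four nitrogens and one carbon. Going around that ring by the labels, two bonds form: N7-N9 and N5-C1. N7 and N9, each carrying its aryl ring, become neighbours, and C1 keeps its sulfur outside the ring. The step drawn here, read from left to right, is a 1,3-dipolar cycloaddition of an organic azide to an isothiocyanate. This way round at the carbon-nitrogen double bond is one of several ways in which these two partners could add: at either double bond of the isothiocyanate group, and either way round at each; calculation alone does not settle which way such partners take in an experiment.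

Let us follow the path from the reactant end to the product end, and fix our terms for that walk. Here the level is B3LYP-D3(BJ)/def2-SVP in the gas phase and the energies are given in electronic energy, unless something else is named; a barrier is counted from the complex of the two partners. Charges are IAO charges and bond orders are Wiberg bond orders in the IAO basis.

Where does the transition state lie on this path, and where do N7-N9 and N5-C1 stand there? 35% into the stretch of the path in which the bonds change, the electronic energy at B3LYP-D3(BJ)/def2-SVP in the gas phase stands at 45.8 kcal/mol above the complex of the two partners; N7-N9 is 2.22 Å long (bond order 0.22), N5-C1 is 1.74 Å long (0.61). That saddle point carries a barrier in electronic energy above the complex of the two partners at B3LYP-D3(BJ)/def2-SVP in the gas phase that comes to 45.8 kcal/mol. A second calculation on the same geometry has a barrier in electronic energy above the complex of the two partners at ωB97M-V/def2-TZVP//B3LYP-D3(BJ)/def2-SVP in the gas phase that comes to 50.7 kcal/mol.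

We have two new bonds to keep apart. Do they change together or one after the other? Along the path N5-C1 changes before N7-N9. How far along the stretch does each reach the midpoint of its change? N5-C1 reaches half of its change at 34% of the stretch of the path in which the bonds change, and N7-N9 reaches half of its change at 61% of that stretch. And how do we grade the transition state itself, early or late? Early or late is judged here by the bond orders: on average the two forming bonds have come 36% of their way at the transition state (early under 40%, late over 60%), which makes it early; the place on the way, in per cent of the stretch, is a second measure. The path has a single stage.

Let us look again at N7-N9 and N5-C1, now at the close of the stretch. 99% into the stretch of the path in which the bonds change, the electronic energy at B3LYP-D3(BJ)/def2-SVP in the gas phase stands at 19.3 kcal/mol above the complex of the two partners; N7-N9 is 1.45 Å long (bond order 0.96), N5-C1 is 1.40 Å long (1.14). The path goes on beyond the point at 99% of that stretch: the energy there is still 9.2 kcal/mol above the minimum at the product end of the path. The step comes with a reaction energy of 10.1 kcal/mol in electronic energy between the minima at the two ends of the path at B3LYP-D3(BJ)/def2-SVP in the gas phase.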